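The case considered here is a shift of an imine nitrogen across a five-membered ring. The reactant is `C=[N:6][C@:9]1(C)C[CH-:5][O+:3]=[N:1]1`, and the product is `C=[N:6][CH:5]1C[C:9](C)=[N:1][O:3]1`. Read from the drawing, the ring of the reactant holds C9, a methylene carbon, C5, O3 and N1. C9 is a quaternary carbon. It carries a methyl group and the nitrogen N6, and N6 in turn is doubly bonded to a terminal methylene group outside the ring. C5 is drawn with a negative formal charge and one hydrogen, and its ring neighbour O3 is drawn with a positive formal charge and a double bond to N1. C5 and C9 are separated in the ring by the single methylene carbon, so N6, C9, that methylene carbon and C5 make up the ring of four atoms in which the reaction takes place.

Two bonds change as drawn. C5-N6 forms, and C9-N6 breaks. In the product the methylene imine group therefore stands on C5, next to O3, and the formal charges of the reactant are gone. C9 keeps its methyl group, C9-N1 rises to a double bond, and N1-O3 drops to a single bond.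

The drawings leave several matters open. How high is the barrier to this shift? Where on the path does the transition state lie? Do the new bond and the breaking bond change side by side, or one after the other? The structures alone answer none of these, and the discussion below is confined to what the calculation of the path provides.

Two conventions are needed for the path. For the energies, barriers are counted from the minimum at the reactant end of the path; unless something else is named they are given in electronic energy, in the gas phase, at B3LYP-D3(BJ)/def2-SVP. For the bonds, bond orders are Wiberg bond orders in the IAO basis.

The place to look near the reactant end is the distance between N6 and the carbanionic carbon, set against the bond that still holds N6 to the quaternary carbon. The calculation finds that 3% into the stretch of the path in which the bonds change, the electronic energy at B3LYP-D3(BJ)/def2-SVP in the gas phase stands at 12.6 kcal/mol above the minimum at the reactant end of the path; C5-N6 is 2.32 Å long (bond order 0.11), C9-N6 is 1.47 Å long (0.94).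

The next place of interest is the top of the profile, where the same two contacts of N6 can be read again. There, 43% into that stretch the energy stands at 28.0 kcal/mol; C5-N6 is 1.80 Å long (bond order 0.57), C9-N6 is 1.57 Å long (0.77). As to the location of the saddle point, the transition state comes at 43% of the stretch of the path in which the bonds change.

The height of the profile is thus available at the level of the geometry, and a second functional with a triple-zeta basis was applied to the same geometries. From the path itself the calculation gives a barrier of 28.0 kcal/mol in electronic energy above the minimum at the reactant end of the path at B3LYP-D3(BJ)/def2-SVP in the gas phase. The single-point treatment gives a barrier of 25.9 kcal/mol in electronic energy above the minimum at the reactant end of the path at ωB97M-V/def2-TZVP//B3LYP-D3(BJ)/def2-SVP in the gas phase.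

What remains is the question of sequence between the two bonds to N6. On this the calculation is explicit: along the path C9-N6 lags behind C5-N6.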